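Which bonds change in this step, and what stands at the atoms that react?

Start with the groups on the reacting atoms, as the labels give them: `CS[C:6]([O:3][CH2:8][C:2](C(C)(C)C)=[CH2:5])=[S:4]>>CS[C:6](=[O:3])[S:4][CH2:5][C:2](C(C)(C)C)=[CH2:8]`.

The step drawn here, read from left to right, is a [3,3] rearrangement of an O-allylic thiono compound to the S-allylic thiolo compound, drawn as one step.

On the left stands a dithiocarbonate. Its central carbon C6 carries a methylthio group, the doubly bonded sulfur S4 and the singly bonded oxygen O3. O3 is bonded to the methylene carbon C8, and C8 to C2. C2 bears a tert-butyl group and is doubly bonded to the terminal methylene carbon C5.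

On the right stands a second dithiocarbonate: C6 is now a carbonyl carbon flanked by two sulfur atoms, the methylthio sulfur and S4. S4 is bonded to the methylene carbon C5, C5 to C2, and the terminal methylene carbon is now C8.

The new bond on the product side is S4-C5, which joins sulfur to one methylene carbon. The bond that is gone is O3-C8, which held oxygen to the other. C6-O3 rises to a double bond and S4-C6 drops to a single bond. C8-C2 rises to a double bond and C2-C5 drops to a single bond.

By reaction energy is meant the difference between the reactant and the product, each at its lowest located minimum; the geometries come from B3LYP-D3(BJ)/def2-SVP and stay the same at both levels; electronic energies in the gas phase are used throughout.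

For this step the calculation gives a reaction energy of -15.0 kcal/mol at M06-2X/def2-TZVP and of -16.9 kcal/mol at ωB97M-V/def2-TZVP; that is a shift of -1.9 kcal/mol.

Within the class, over 344 counted steps, the same change of level shifts the reaction energy by -1.4 kcal/mol in the median, by -1.8 kcal/mol to -1.1 kcal/mol in eight of ten; among those counted, this step lies under that span.

For a further step in this class, its reaction energy at M06-2X/def2-TZVP less 1.4 kcal/mol stands for the one at ωB97M-V/def2-TZVP, give or take 0.4 kcal/mol (how far the span above reaches from its median); the margin is on the shift between the two levels alone, not on how accurate either level is.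

Applied to this step, the rule turns -15.0 kcal/mol into -16.4 kcal/mol (less 1.4 kcal/mol), against -16.9 kcal/mol at ωB97M-V/def2-TZVP, a gap of 0.5 kcal/mol, outside the margin.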